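`COC(=O)[C:2](C#N)=[N+:5]=[N-:6].N#CC[CH:8]=[CH2:3]`

Two bonds have to be made in this step: C2-C8 forms between the diazo carbon and the substituted alkene carbon, and N6-C3 forms between the terminal nitrogen and the methylene end. No bond as drawn is broken. The partners are `COC(=O)[C:2](C#N)=[N+:5]=[N-:6]`, in which C2 carries a methyl ester group and a cyano group, and `N#CC[CH:8]=[CH2:3]`, in which C8 carries a cyanomethyl group. Within the alkene, C8-C3 drops to a single bond, and so does C2-N5 within the diazo compound. The product `COC(=O)[C@:2]1(C#N)[N:5]=[N:6][CH2:3][C@H:8]1CC#N` is a five-membered ring in which C2 and C8 are neighbouring stereocentres. At the saddle point the reacting atoms form a ring of five atoms, and the arrangement of the ester carbonyl group relative to the reacting C2-N5 double bond is classed as s-trans.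

The case is of interest here for a narrower matter than its mechanism. How high is the barrier of this one saddle point, and from where is it counted? What do other levels of theory give on the same geometries? How does a continuum solvent act on the value?

A convention is needed at this point: the level is ωB97M-V/def2-TZVP//B3LYP-D3(BJ)/def2-SVP in the gas phase and the energies are given in electronic energy, unless something else is named; a barrier is counted from the separated molecules. Under that convention the cycloaddition shows a 21.7 kcal/mol barrier in electronic energy above the separated molecules at ωB97M-V/def2-TZVP//B3LYP-D3(BJ)/def2-SVP in the gas phase.

The starting point of the count comes next. With the other starting point, the same saddle point stands as a 28.4 kcal/mol barrier in electronic energy above the complex of the two partners at ωB97M-V/def2-TZVP//B3LYP-D3(BJ)/def2-SVP in the gas phase. For the level of the geometry optimisation the distance between the two zeros is available as well: counted from the complex of the two partners the barrier in electronic energy at B3LYP-D3(BJ)/def2-SVP in the gas phase is 9.0 kcal/mol higher than counted from the separated molecules. One caution: in a basis of this size each partner borrows the other's basis functions once the two are close, which lowers the complex and the transition state by a few kcal/mol against the separated molecules (basis-set superposition).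

The level of theory is the second variable. In the single-point comparison, with the saddle point and the minima on both sides kept as optimised at B3LYP-D3(BJ)/def2-SVP, the barrier in electronic energy above the separated molecules in the gas phase comes to 16.1 kcal/mol at B3LYP-D3(BJ)/def2-SVP, 13.7 kcal/mol at B3LYP-D3(BJ)/6-31G(d), 15.5 kcal/mol at PBE0-D3(BJ)/def2-SVP and 21.7 kcal/mol at ωB97M-V/def2-TZVP. Against the geometry's own level, going from B3LYP-D3(BJ)/def2-SVP to B3LYP-D3(BJ)/6-31G(d)//B3LYP-D3(BJ)/def2-SVP, in electronic energy in the gas phase, lowers the barrier, counted from the separated molecules, by 2.4 kcal/mol. For the change of functional, going from B3LYP-D3(BJ)/def2-SVP to PBE0-D3(BJ)/def2-SVP//B3LYP-D3(BJ)/def2-SVP, in electronic energy in the gas phase, moves the barrier, counted from the separated molecules, by 0.5 kcal/mol, which counts as about the same.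

The medium is treated last, through continuum models applied to the gas-phase structures. For the polar solvent, going from the gas phase to the SMD (solvation model based on density) continuum model of acetonitrile at B3LYP-D3(BJ)/def2-SVP, in electronic energy, moves the barrier, counted from the separated molecules, by 0.3 kcal/mol, which counts as about the same. With the first toluene model, going from the gas phase to a conductor-like polarizable continuum model of toluene at B3LYP-D3(BJ)/def2-SVP, in electronic energy, moves the barrier, counted from the separated molecules, by 0.7 kcal/mol, which counts as about the same. With the other toluene model, going from the gas phase to the SMD (solvation model based on density) continuum model of toluene at B3LYP-D3(BJ)/def2-SVP, in electronic energy, moves the barrier, counted from the separated molecules, by 0.4 kcal/mol, which counts as about the same.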